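`C=[CH:9]CC1C=C1.N=[C:6]=[NH:2]`

Which bonds change in this step, and what does its barrier come to?

Start from the ring of four reacting atoms at the saddle point, C6, N2, H9 and C9, in the reaction `C=[CH:9]CC1C=C1.N=[C:6]=[NH:2]>>[H]/N=[C:6](/[NH2:2])[C:9](=C)CC1C=C1`. In this step, as in every member of its class, a carbon-carbon bond forms, a hydrogen-nitrogen bond forms, a carbon-hydrogen bond breaks and a carbon-nitrogen double bond becomes a single bond; the members are steps that start from two molecules, all from a public data set and recomputed here. Membership goes by the changing bonds and by which of them share an atom, not by what else the molecules bear; the largest member has 10 non-hydrogen atoms.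

One molecule, `C=[CH:9]CC1C=C1`, holds a three-membered carbon ring with one double bond in it. The saturated carbon of that ring bears a methylene link, and the link leads to C9. C9 is the inner carbon of a terminal vinyl group: it carries H9, the link and a double bond to a methylene end. The other molecule, `N=[C:6]=[NH:2]`, is the parent carbodiimide. Its central atom C6 stands between two nitrogens and is double-bonded to each, and each nitrogen carries one hydrogen of its own. N2 is one of these two nitrogens. The C9-H9 bond breaks, and H9 forms the new N2-H9 bond. C6-C9 is the new bond between the two molecules, and C6-N2 drops to a single bond. In the product `[H]/N=[C:6](/[NH2:2])[C:9](=C)CC1C=C1`, N2 is an amino nitrogen with two hydrogens, C6 bears C9, N2 and a double bond to the other nitrogen, and C9 bears C6 where H9 stood.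

One level throughout, B3LYP-D3(BJ)/def2-SVP, gas phase, geometries and harmonic frequencies included; in this class two molecules meet at the saddle point; each barrier is taken from the separated molecules. At absolute zero the vibrations still hold energy, the zero-point energy; its change up to the saddle point corrects the electronic barrier. A correction of -0.5 kcal/mol leads from this step's barrier of 55.8 kcal/mol in electronic energy to 55.3 kcal/mol with zero-point energy. The class is counted over 75 steps: their median correction is -1.8 kcal/mol, and four in five of them fall between -2.5 kcal/mol and -0.5 kcal/mol; the step told here lies at the upper end of that range. To estimate a further step of this class, take 1.8 kcal/mol off its electronic barrier and expect to be within 1.3 kcal/mol, as for at least four in five counted steps. Checked on this step itself: 54.0 kcal/mol from the rule, 55.3 kcal/mol from the calculation, a distance of 1.3 kcal/mol, inside the margin.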